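`C[C:5](CCN(C(=O)c1ccccc1)C(=O)c1ccccc1)=[O:7].[MnH:1]<-1<-2(<-[C-]#[O+])(<-[P:4](C)(C)CC[NH:3]2CC[P:2]1(C)C)<-[C-]#[O+]`

The organic partner is a methyl ketone, with C5 double-bonded to O7 and a chain on C5 that ends in a dibenzoylamino group. It is drawn as its own molecule, bonded to the metal complex nowhere, and the carbonyl at C5 is the part of it that changes. Here is the whole step, a methyl ketone meeting a manganese hydride pincer complex: `C[C:5](CCN(C(=O)c1ccccc1)C(=O)c1ccccc1)=[O:7].[MnH:1]<-1<-2(<-[C-]#[O+])(<-[P:4](C)(C)CC[NH:3]2CC[P:2]1(C)C)<-[C-]#[O+]>>C[C@H:5](CCN(C(=O)c1ccccc1)C(=O)c1ccccc1)[O-:7].[Mn+:1]<-1<-2(<-[C-]#[O+])(<-[C-]#[O+])<-[P:4](C)(CC[NH:3]2CC[P:2]1(C)C)C`.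

The drawing shows a hydride transfer from manganese to a carbonyl carbon, which gives an ion pair. As the drawing has it, C5-H1 forms while Mn1-H1 breaks. Reading the end of the drawing, C5 now carries the former H1, the methyl group and the chain, O7 has become an alkoxide oxygen with a negative charge, and the metal has picked up a positive charge. The dibenzoylamino group stays as it was. Energies and coordinates are those of the neural network potential OrbMol v2. In the starting complex Mn1 carries two carbon monoxide ligands and an amine pincer with two dimethylphosphino arms. Look at the pincer: N3 sits in the middle, bonded to Mn1 and carrying H3, and an ethane bridge links it to each phosphorus, P2 and P4, giving five-membered rings around the metal. H1 is the hydride on Mn1, and H3 is the amine hydrogen. All three points were computed with paired spins, as a singlet.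

The drawing leaves a few things open. Do the ketone and the complex already sit together before the hydrogen moves? At the start the two drawn molecules make up one complex. What holds O7 once it carries the charge? The step ends at an ion pair, in which O7 is held by H3 on N3. And does H1 let go of the metal completely? It is not drawn, but at the end H1 is still held by Mn1 as well.

Now the shape along the way. No bond lengths are given for the start and the end, as too few were checked. How far has H1 travelled at the saddle? At the saddle point C5-H1 stands at 1.61 Å, and at the transition state Mn1-H1 is 1.73 Å. At the saddle point the angle Mn1-H1-C5 comes to 151°. Is O7 already in contact with H3 at that point? At the transition state O7···H3 measures 1.70 Å, and N3-H3 reads 1.03 Å at the transition state. At the saddle point O7-C5 is 1.25 Å. Then the grip of the pincer on the metal. Mn1-N3 is 2.14 Å at the saddle point, and Mn1-P2 reads 2.25 Å in the transition state. Mn1-P4 reads 2.26 Å at the transition state.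

Now the energies. OrbMol v2 was fitted to ωB97M-V/def2-TZVPD, and a small network trained at that level on like steps corrected its electronic energies. The electronic energies contain no zero-point energy, and a hydrogen moves in this step. The zero is the starting form, with gas-phase electronic energy. The hydride transfer takes a climb of 10.5 kcal/mol to the saddle point. Only one starting arrangement and conformer of the partners was followed. Counted from the start, the final form is 7.4 kcal/mol higher.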